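`[SH-:8].C1CC[CH:4]([Br:3])C1`

Notes to self on what "the barrier" means for one substitution step. Start from the drawing. The reacting carbon C4 sits in a five-membered carbon ring, with a ring methylene on either side, one hydrogen, and the bromine Br3. The partner is the hydrosulfide anion `[SH-:8]`, whose sulfur S8 bears the formal negative charge. S8-C4 forms and C4-Br3 breaks in the same step, giving the thiol `SC1CCCC1` and bromide.

Before any numbers, the blind forecast. The forecaster reasoned that a secondary carbon would react somewhat slower than a primary one. It reasoned that the compact ring should accommodate the flattened arrangement at the reacting carbon. The forecaster thought a polarizable sulfur anion would suit a carbon with a polarizable leaving group, and that a polar aprotic medium would leave the anion reactive. For the reaction energy, the forecaster argued that the new bond should be stronger than the old one, and that bromide would carry the charge better than hydrosulfide.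

Convention for everything below: barriers are counted from the separated molecules; the geometries were optimised in that medium too; unless something else is named they are given in electronic energy, in a conductor-like polarizable continuum model of acetonitrile, at ωB97M-V/def2-TZVP//B3LYP-D3(BJ)/ma-def2-SVP (with p functions on hydrogen). With that fixed, this saddle point has a barrier in electronic energy above the separated molecules at ωB97M-V/def2-TZVP//B3LYP-D3(BJ)/ma-def2-SVP (with p functions on hydrogen) in a conductor-like polarizable continuum model of acetonitrile that comes to 14.4 kcal/mol. On the height of the climb, the blind forecast of 21.0 kcal/mol for the barrier in electronic energy above the separated molecules at ωB97M-V/def2-TZVP//B3LYP-D3(BJ)/ma-def2-SVP (with p functions on hydrogen) in a conductor-like polarizable continuum model of acetonitrile came out 6.6 kcal/mol too high. The blind forecast of -15.0 kcal/mol for the reaction energy in electronic energy between the separate, relaxed molecules of the two sides at ωB97M-V/def2-TZVP//B3LYP-D3(BJ)/ma-def2-SVP (with p functions on hydrogen) in a conductor-like polarizable continuum model of acetonitrile came out 13.9 kcal/mol too high.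

Now the kind of energy, one rung at a time. As the opening rung, going from electronic energy to electronic energy with zero-point energy at B3LYP-D3(BJ)/ma-def2-SVP (with p functions on hydrogen) in a conductor-like polarizable continuum model of acetonitrile moves the barrier, counted from the separated molecules, by 0.4 kcal/mol, which counts as about the same. For the thermal correction, going from electronic energy to enthalpy at B3LYP-D3(BJ)/ma-def2-SVP (with p functions on hydrogen) in a conductor-like polarizable continuum model of acetonitrile moves the barrier, counted from the separated molecules, by 0.4 kcal/mol, which counts as about the same. Next rung: going from electronic energy to free energy (harmonic, 1 atm) at B3LYP-D3(BJ)/ma-def2-SVP (with p functions on hydrogen) in a conductor-like polarizable continuum model of acetonitrile raises the barrier, counted from the separated molecules, by 7.3 kcal/mol. With the other handling of low modes, the same saddle point carries a barrier in free energy (low modes after Grimme, 1 atm) above the separated molecules at ωB97M-V/def2-TZVP//B3LYP-D3(BJ)/ma-def2-SVP (with p functions on hydrogen) in a conductor-like polarizable continuum model of acetonitrile that comes to 22.2 kcal/mol. The standard state of a free energy for dissolved species is the reference concentration at which every species is counted, a fixed molar concentration in place of the pressure of an ideal gas. On that reference the entry in my notes is a barrier in free energy (low modes after Grimme, 1 M) above the separated molecules at ωB97M-V/def2-TZVP//B3LYP-D3(BJ)/ma-def2-SVP (with p functions on hydrogen) in a conductor-like polarizable continuum model of acetonitrile that comes to 20.3 kcal/mol.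

Then the level, same geometries throughout: keeping the structures of the saddle point and of the minima on both sides as B3LYP-D3(BJ)/ma-def2-SVP (with p functions on hydrogen) gave them, the barrier in electronic energy above the separated molecules in a conductor-like polarizable continuum model of acetonitrile is 10.9 kcal/mol at B3LYP-D3(BJ)/ma-def2-SVP (with p functions on hydrogen), 14.5 kcal/mol at M06-2X/def2-TZVP, 15.7 kcal/mol at ωB97X-D/def2-TZVP and 14.4 kcal/mol at ωB97M-V/def2-TZVP.

Finally the medium. For the medium of the geometries, going from the gas phase to a conductor-like polarizable continuum model of acetonitrile at B3LYP-D3(BJ)/ma-def2-SVP (with p functions on hydrogen), both on the geometries optimised in a conductor-like polarizable continuum model of acetonitrile, in electronic energy, raises the barrier, counted from the separated molecules, by 18.4 kcal/mol. For the chlorinated medium, going from the gas phase to a conductor-like polarizable continuum model of dichloromethane at B3LYP-D3(BJ)/ma-def2-SVP (with p functions on hydrogen), both on the geometries optimised in a conductor-like polarizable continuum model of acetonitrile, in electronic energy, raises the barrier, counted from the separated molecules, by 16.9 kcal/mol. And for the aqueous continuum, going from the gas phase to a conductor-like polarizable continuum model of water at B3LYP-D3(BJ)/ma-def2-SVP (with p functions on hydrogen), both on the geometries optimised in a conductor-like polarizable continuum model of acetonitrile, in electronic energy, raises the barrier, counted from the separated molecules, by 18.7 kcal/mol.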